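`C=C[N:9]=[N+:3]=[N-:6].C[C:8](C)=[CH:2]C1CCC1`

The ring in which the bonds change has five atoms, N9, N3, N6, C8 and C2, and the reaction as drawn shows where each of them stands: `C=C[N:9]=[N+:3]=[N-:6].C[C:8](C)=[CH:2]C1CCC1>>C=C[N:9]1[N:3]=[N:6][C:8](C)(C)[C@@H:2]1C1CCC1`. The step drawn here, read from left to right, is a 1,3-dipolar cycloaddition of an azide to an alkene.

N9 carries the vinyl group and is joined to N3, and N3 is joined to N6, so the three nitrogens make an open chain. N3 bears the positive formal charge and N6 the negative one. In the alkene, C8 carries two methyl groups, C2 carries one hydrogen and the cyclobutyl ring, and a double bond joins the two carbons.

Two new bonds form: N9-C2 and N6-C8. The nitrogen chain is thus tied at both of its ends to the two alkene carbons, so a ring closes. C2-C8 drops to a single bond, and N9-N3 drops to a single bond as well. N3-N6 is drawn as a double bond in the product. The vinyl group stays on N9, the methyl groups stay on C8 and the cyclobutyl ring stays on C2.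

By bond order is meant the Wiberg bond order in the IAO basis. What follows is electronic energy at B3LYP-D3(BJ)/def2-SVP in the gas phase, with each barrier counted from the complex of the two partners, wherever nothing else is named. How far apart do N9 and C2 stand, and N6 and C8, at the opening of the stretch in which the bonds change? 2% into the stretch of the path in which the bonds change, the electronic energy at B3LYP-D3(BJ)/def2-SVP in the gas phase stands at 11.0 kcal/mol above the complex of the two partners; N9-C2 is 2.52 Å long (bond order 0.06), N6-C8 is 2.61 Å long (0.05).

Where does the transition state lie? The transition state comes at 42% of the stretch of the path in which the bonds change.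

How high does that saddle point stand? The calculation finds a barrier of 18.4 kcal/mol above the complex of the two partners, in electronic energy at B3LYP-D3(BJ)/def2-SVP in the gas phase. The same structure has a barrier of 24.1 kcal/mol above the complex of the two partners, in electronic energy at ωB97M-V/def2-TZVP//B3LYP-D3(BJ)/def2-SVP in the gas phase.

Is this transition state early or late? Early or late is judged here by the bond orders: on average the two forming bonds have come 34% of their way at the transition state (early under 40%, late over 60%), which makes it early; the place on the way, in per cent of the stretch, is a second measure. Along the path the bonds change in one stage.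

Past the saddle point, what lengths and bond orders do N9-C2 and N6-C8 have? 73% into the stretch of the path in which the bonds change, the electronic energy at B3LYP-D3(BJ)/def2-SVP in the gas phase stands at 8.3 kcal/mol above the complex of the two partners; N9-C2 is 1.94 Å long (bond order 0.63), N6-C8 is 1.72 Å long (0.76). From the point at 73% of that stretch the energy has 31.8 kcal/mol yet to fall to the minimum at the product end of the path. The step has a reaction energy that comes to -23.5 kcal/mol between the minima at the two ends of the path, in electronic energy at B3LYP-D3(BJ)/def2-SVP in the gas phase.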